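In `[N-:1]=[N+:4]=[O:3]` a linear chain runs from the terminal N1 through the central N4 to the terminal O3, with a formal negative charge on N1 and a formal positive charge on N4. In `COB(OC)[C:5]#[CH:8]` the triple bond joins C5 to C8. C5 carries the dimethoxyboryl group, with boron bonded directly to it and two methoxy groups on boron, while C8 carries a hydrogen. The two ends of the chain can add across the triple bond in two ways, and each way gives a ring of five atoms. The substituted carbon at oxygen path is drawn as `[N-:1]=[N+:4]=[O:3].COB(OC)[C:5]#[CH:8]>>COB(OC)[c:5]1[o:3][n:4][n:1][cH:8]1`: O3-C5 forms, N1-C8 forms, and the product is `COB(OC)[c:5]1[cH:8][n:1][n:4][o:3]1`, in which the boron-bearing C5 is bonded to O3. The substituted carbon at nitrogen path is drawn as `[N-:1]=[N+:4]=[O:3].COB(OC)[C:5]#[CH:8]>>COB(OC)[c:5]1[n:1][n:4][o:3][cH:8]1`: O3-C8 forms, N1-C5 forms, and the product is `COB(OC)[c:5]1[cH:8][o:3][n:4][n:1]1`, in which the boron-bearing C5 is bonded to N1.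

The forecaster reasoned that N1 would be the electrophilic end of the dipole. It reasoned that the alkyne would have to do the donating. The forecaster pictured boron, C5 and C8 as a three-centre array with an empty orbital at boron. The forecaster thought that the filled orbital would have its largest lobe at C5. The forecaster argued that the best overlap would pair N1 with C5, and that O3 would close onto C8. The forecaster reasoned that negative character developing on N1 could lean toward the vacant orbital of the neighbouring boron. The forecaster judged that a new bond from O3 to C5 would be a mismatch of two electron-poor centres, but that premise is mistaken: O3 is electron-rich, and boron polarises the alkyne's π electrons toward C5. The forecaster expected that the substituted carbon at nitrogen path would have the lower barrier.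

Unless something else is named, barriers are counted from the separated molecules and given in electronic energy, in the gas phase, at ωB97M-V/def2-TZVP//B3LYP-D3(BJ)/def2-SVP. On the two barriers, the blind forecast that the substituted carbon at nitrogen path would have the lower barrier does not hold: the barrier in electronic energy above the separated molecules at ωB97M-V/def2-TZVP//B3LYP-D3(BJ)/def2-SVP in the gas phase on the substituted carbon at nitrogen path, 27.1 kcal/mol, and that on the substituted carbon at oxygen path, 27.5 kcal/mol, are about the same.

Each transition state holds the reacting atoms in a ring of five atoms. One saddle point shows O3-C5 at 2.24 Å and N1-C8 at 1.92 Å at the transition state of the substituted carbon at oxygen path, and its rival shows O3-C8 at 2.02 Å and N1-C5 at 2.08 Å at the transition state of the substituted carbon at nitrogen path. Set side by side, the barrier in electronic energy above the separated molecules at ωB97M-V/def2-TZVP//B3LYP-D3(BJ)/def2-SVP in the gas phase of the substituted carbon at oxygen path and that of the substituted carbon at nitrogen path lie 0.4 kcal/mol apart, which counts as about the same. The substituted carbon at nitrogen path and the substituted carbon at oxygen path lie too close to name a winner.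

For the atoms of these two saddle points, charges are IAO charges and bond orders are Wiberg bond orders in the IAO basis, at B3LYP-D3(BJ)/def2-SVP. The transition state is early in both paths. Of the two terminal atoms of the chain, the two paths are about the same in the charge on O3 and the charge on N1, all at the transition state. The next atoms to look at are the two alkyne carbons. The carbon bonding to O3 carries a charge of -0.10 e on C5 at the transition state of the substituted carbon at oxygen path, and the carbon bonding to N1 carries a charge of -0.16 e on C8. With the pairing reversed, the carbon bonding to O3 carries a charge of -0.12 e on C8 at the transition state of the substituted carbon at nitrogen path, and the carbon bonding to N1 carries a charge of -0.15 e on C5.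

For the two ring products, the reaction energy in electronic energy between the separate, relaxed molecules of the two sides at ωB97M-V/def2-TZVP//B3LYP-D3(BJ)/def2-SVP in the gas phase on the substituted carbon at nitrogen path, -42.9 kcal/mol, and that on the substituted carbon at oxygen path, -42.2 kcal/mol, are about the same. One further comparison uses the method of the geometries: the barrier in electronic energy above the separated molecules at B3LYP-D3(BJ)/def2-SVP in the gas phase on the substituted carbon at oxygen path, 21.0 kcal/mol, is lower than that on the substituted carbon at nitrogen path, 22.1 kcal/mol.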